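`O=C(C(F)(F)F)[C:1]1=[CH:3][CH2:8][CH2:9]1>>O=C(C(F)(F)F)[C:1]([CH:3]=[CH2:8])=[CH2:9]`

`CN(C)c1ccc([C:1]2=[CH:3][CH2:8][CH2:9]2)cc1>>CN(C)c1ccc([C:1]([CH:3]=[CH2:8])=[CH2:9])cc1`

The two reactions drawn here belong to one class: read from left to right, each is an electrocyclic ring opening of a cyclobutene.

The two structures differ at one position, the group on C1: a trifluoroacetyl group in the trifluoroacetyl member, a 4-(dimethylamino)phenyl group in the 4-(dimethylamino)phenyl member. Each reactant is a cyclobutene, a four-membered carbon ring with one double bond in it. In the trifluoroacetyl member the ring carries a ketone carbonyl carbon, which also bears a trifluoromethyl group; in the 4-(dimethylamino)phenyl member it carries a benzene ring with a dimethylamino group at the position opposite the point of attachment. Within the four-membered ring, C1 is doubly bonded to C3, which bears one hydrogen, and C8 and C9 are methylene carbons. One bond breaks in each reaction: C8-C9, the single bond between the two methylene carbons. C8-C3 rises to a double bond, C1-C9 rises to a double bond, and C3-C1 drops to a single bond. The changed group stands on C1, an atom next to C9, which is one end of the breaking bond. Each product is an open-chain diene in which C1 holds the group, the terminal methylene carbon C9 and the vinyl unit of C3 and C8.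

Either member's barrier starts from the reactant at its lowest located minimum; no structure is optimised anew in the solvent model: the geometries are the gas-phase ones; two barriers that lie 1.0 kcal/mol or less apart count as too close to call; electronic energy and the level B3LYP-D3(BJ)/def2-SVP hold for every barrier here.

In the gas phase one finds a barrier of 34.1 kcal/mol for the trifluoroacetyl member and of 35.5 kcal/mol for the 4-(dimethylamino)phenyl member; the gap is 1.4 kcal/mol, and the lower barrier is the trifluoroacetyl member's.

For the trifluoroacetyl member the barrier in a conductor-like polarizable continuum model of acetonitrile is 33.6 kcal/mol, for the 4-(dimethylamino)phenyl member it is 35.5 kcal/mol: the trifluoroacetyl member has the lower one, by 1.9 kcal/mol.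

With the change of medium the trifluoroacetyl member's barrier moves by -0.5 kcal/mol and the 4-(dimethylamino)phenyl member's by 0.0 kcal/mol; the gap between the two, counted as the 4-(dimethylamino)phenyl member's barrier less the trifluoroacetyl member's, changes from +1.4 kcal/mol to +1.9 kcal/mol, by 0.5 kcal/mol.

Among 177 counted pairs that 120 reactions of the class form, the same change of medium moves a barrier by 0.2 kcal/mol in the median and a pair's gap by 0.2 kcal/mol, sizes without sign; eight of ten gaps move by 0.4 kcal/mol or less; 110 of the pairs have a gap that is called in the gas phase: in the conductor-like model of acetonitrile the order is kept in 108 of these, turned round in none and too close to call in 2; the count holds this pair too.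

Should a further pair of this class come up, what the gap is in the gas phase serves as the estimate in the conductor-like model of acetonitrile, and 0.4 kcal/mol is what eight of ten keep within; a single barrier moves no further here than a gap: 0.2 kcal/mol in the median against 0.2 kcal/mol; what is counted is how the change of medium carries through a pair, not the error of the continuum model.

For this pair the gap's move is 0.5 kcal/mol: beyond the 0.4 kcal/mol of eight in ten; the pair's order holds: the trifluoroacetyl member has the lower barrier in the gas phase and in the conductor-like model of acetonitrile.

How often such an estimate holds was counted on some computed cases of the class; for further cases it may hold less often.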